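`c1csc([C:7]#[CH:3])c1.Cl[B:2](Cl)[Cl:4]>>Cl[B:2](Cl)/[C:7](c1cccs1)=[CH:3]\[Cl:4]`

`FC(F)(F)[C:7]#[CH:3].Cl[B:2](Cl)[Cl:4]>>FC(F)(F)/[C:7](=[CH:3]/[Cl:4])[B:2](Cl)Cl`

The two reactions drawn here belong to one class: read from left to right, each is a haloboration of an alkyne, boron and the halogen adding to one side over four centres.

Boron trichloride is the partner in both the 2-thienyl member and the trifluoromethyl member, and its boron atom B2 bears three chlorine atoms, among them Cl4. The other partner in each is a terminal alkyne: C3 carries one hydrogen, and C7 carries the group that differs. Two bonds form, C7-B2 and C3-Cl4, and one breaks, B2-Cl4. C7-C3 is a triple bond in each alkyne and a double bond in each product. The remaining two chlorine atoms stay on B2.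

The one changed group is bonded directly to C7, a reacting atom that takes up the new bond to boron. In the 2-thienyl member this group is a five-membered ring of four carbons and one sulfur, attached through the ring carbon next to sulfur. In the trifluoromethyl member it is a carbon bearing three fluorine atoms. Each product is a chloroalkene: C3 bears Cl4 and a hydrogen, while C7 bears the dichloroboryl group and the varied group. As drawn, Cl4 and B2 stand cis across the C7-C3 double bond in both products.

Both media use one set of geometries, optimised in the gas phase; a barrier means, for both members, the height above the separated molecules; no lower barrier is named where the two lie within 1.0 kcal/mol; every barrier below is an electronic energy at B3LYP-D3(BJ)/def2-SVP. The barriers in the gas phase are 15.3 kcal/mol for the 2-thienyl member and 18.0 kcal/mol for the trifluoromethyl member: the 2-thienyl member has the lower barrier, by 2.7 kcal/mol. In a conductor-like polarizable continuum model of toluene the barrier is 13.7 kcal/mol for the 2-thienyl member and 16.2 kcal/mol for the trifluoromethyl member; between the two lies a gap of 2.5 kcal/mol, the 2-thienyl member being the lower. Between the gas phase and the conductor-like model of toluene the two barriers move by -1.6 kcal/mol (the 2-thienyl member) and -1.8 kcal/mol (the trifluoromethyl member); taken as the trifluoromethyl member's barrier less the 2-thienyl member's, the gap is +2.7 kcal/mol in the gas phase and +2.5 kcal/mol in the conductor-like model of toluene, a move of 0.2 kcal/mol. For the 50 pairs counted in this class, which 59 reactions make up, a gap moves by 0.2 kcal/mol in the median where a barrier moves by 1.9 kcal/mol (sizes alone), and by 1.0 kcal/mol or less in eight pairs of ten; where the gap is called in the gas phase, in 34 pairs, the order holds in the conductor-like model of toluene in 32, turns in none and is too close to call in 2; this pair is among those counted. Should a further pair of this class come up, take the gap in the gas phase as the estimate of the gap in the conductor-like model of toluene, usually to within 1.0 kcal/mol; against a gap's 0.2 kcal/mol, a barrier's own median move is 1.9 kcal/mol: twice as much or more; what is counted is what the change of medium does to a pair's gap, not the error of the continuum model. For this pair the gap's move is 0.2 kcal/mol: within the 1.0 kcal/mol that covers eight cases of ten; the order of the two holds, with the 2-thienyl member the lower in the gas phase as in the conductor-like model of toluene.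

How often such an estimate holds was counted on some computed cases of the class; for further cases it may hold less often.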